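Which groups sit on or next to the reacting atoms? Look at `O=[S:4]1(=O)[CH2:2][CH:5]=[C:6](C(F)F)[CH2:9]1`, and you find a sulfonyl group: S4 carries two oxygens and is bonded to two methylene carbons, C2 and C9. The ring as drawn has five atoms, one sulfur and four carbons. Next to C2 stands C5, which carries one hydrogen. Next to C9 stands C6, which carries a difluoromethyl group, and a double bond joins C5 and C6. The whole step, as drawn, is `O=[S:4]1(=O)[CH2:2][CH:5]=[C:6](C(F)F)[CH2:9]1>>O=[S:4]=O.FC(F)[C:6]([CH:5]=[CH2:2])=[CH2:9]`. As drawn, from left to right, this step is a cheletropic loss of sulfur dioxide from a 3-sulfolene to a diene.

What do you have on the product side? Two molecules. One is sulfur dioxide, `O=[S:4]=O`, which holds S4 and its two oxygens. The other is the diene `[CH2:2]=[CH:5][C:6](=[CH2:9])C(F)F`, an open chain of four carbons with the difluoromethyl group on C6. Where do C2 and C9 stand in that chain? They are its two ends, each a terminal methylene carbon.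

Which bonds are gone? C2-S4 breaks, and C9-S4 breaks. Which bonds are new? You can look for a pair of atoms joined for the first time on the product side, and you find none. The new double bonds lie along the chain: C2-C5 rises to a double bond, and C6-C9 rises to a double bond. Between them, C5-C6 drops to a single bond.

Each reaction energy is the difference between the separate, relaxed molecules of the two sides: what the product side has, less what the reactant side has; everything here is at B3LYP-D3(BJ)/def2-SVP in the gas phase, the geometries and harmonic frequencies too; in this class one molecule becomes two; each species counts as an ideal gas at 1 atm, 298.15 K. In electronic energy the reaction energy is 7.2 kcal/mol, in free energy -8.7 kcal/mol: this step's correction comes to -15.9 kcal/mol. One molecule ends as two, so vibration has turned into free motion: the entropy term alone comes to -13.6 kcal/mol; zero-point energy and thermal enthalpy make up the other -2.3 kcal/mol of the correction. Taking every class together, over 8,144 computed steps in which one molecule becomes two, none larger than 24 non-hydrogen atoms, the middle one of the corrections is -15.1 kcal/mol; four in five stay between -17.1 kcal/mol and -13.3 kcal/mol; without a class to go by, the estimate is the electronic reaction energy less 15.1 kcal/mol, give or take 2.0 kcal/mol. That margin comes from the steps counted, most of which lose a small molecule, and does not hold for every class: many steps that split a molecule take off about 18 kcal/mol. Within the class, over 493 counted steps, the correction has its median at -16.5 kcal/mol; -17.4 kcal/mol to -15.9 kcal/mol holds four of five; this step lies at the upper end of that range. The class's rule gives a further step's reaction energy in free energy as its electronic reaction energy less 16.5 kcal/mol, give or take 0.9 kcal/mol, as far as that range reaches from the median; a margin here is on the correction alone, not on the reaction energy's own accuracy. The coarser rule, worked on this step, gives -7.9 kcal/mol where the calculation has -8.7 kcal/mol: 0.8 kcal/mol apart, inside the coarser rule's margin of 2.0 kcal/mol. The class's rule yields 7.2 kcal/mol less 16.5 kcal/mol, that is -9.3 kcal/mol, and leaves 0.6 kcal/mol to the computed -8.7 kcal/mol: inside the class's margin of 0.9 kcal/mol; of the two the class's rule lands nearer. This step's electronic reaction energy is better taken from ωB97M-V/def2-TZVP, which on the same geometries gives +17.4 kcal/mol.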